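`COC(=O)[C:7]1=[CH:1]C[CH:9]=[CH:3]1.FC[CH:4]=[O:2]`

Start with the drawing. The ester group sits on C7, right beside C1, one end of the diene, and a methylene joins C1 to C9, the other end, across the five-membered ring. On the aldehyde, a fluoromethyl group sits on the carbonyl carbon C4. Written out, the step is `COC(=O)[C:7]1=[CH:1]C[CH:9]=[CH:3]1.FC[CH:4]=[O:2]>>COC(=O)[C:7]1=[CH:3][C@H:9]2C[C@@H:1]1[O:2][C@H:4]2CF`. The step drawn here, read from left to right, is a hetero-Diels-Alder reaction of a diene with a heterodienophile.

Two bonds form, C9-C4 and C1-O2. C3-C7 rises to a double bond. C9-C3, C7-C1 and C4-O2 each drop to a single bond. The transition state is endo, its reacting atoms forming a ring of six.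

How high should this be? The forecaster reasoned that the diene must donate to the carbonyl. The ester group on C7 should pull electron density out of the diene and raise the barrier. The fluoromethyl group on C4 should make the carbonyl carbon somewhat more electrophilic and help a little. The forecaster judged that an aldehyde without a strong activating group would be a sluggish partner. The forecaster expected the trade of a carbon-oxygen pi bond and a carbon-carbon pi bond for two sigma bonds to run downhill. It reasoned that the strong carbonyl pi bond would make that gain smaller than with a carbon-carbon partner. The oxygen bridge and the retained ester conjugation should roughly balance.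

Now the calculation. Energies are given in electronic energy at ωB97M-V/def2-TZVP//B3LYP-D3(BJ)/def2-SVP in the gas phase and a barrier is counted from the separated molecules, unless something else is named. The saddle point stands at a 15.9 kcal/mol barrier above the separated molecules, in electronic energy at ωB97M-V/def2-TZVP//B3LYP-D3(BJ)/def2-SVP in the gas phase. The blind forecast of 25.0 kcal/mol for the barrier in electronic energy above the separated molecules at ωB97M-V/def2-TZVP//B3LYP-D3(BJ)/def2-SVP in the gas phase came out 9.1 kcal/mol too high.

Same saddle point, other kinds of energy. Zero-point energy brings an 18.6 kcal/mol barrier above the separated molecules, in electronic energy with zero-point energy at ωB97M-V/def2-TZVP//B3LYP-D3(BJ)/def2-SVP in the gas phase. Enthalpy gives a 17.6 kcal/mol barrier above the separated molecules, in enthalpy at ωB97M-V/def2-TZVP//B3LYP-D3(BJ)/def2-SVP in the gas phase. Free energy gives a 32.0 kcal/mol barrier above the separated molecules, in free energy (harmonic, 1 atm) at ωB97M-V/def2-TZVP//B3LYP-D3(BJ)/def2-SVP in the gas phase. Treating the low modes gives a 32.5 kcal/mol barrier above the separated molecules, in free energy (low modes after Grimme, 1 atm) at ωB97M-V/def2-TZVP//B3LYP-D3(BJ)/def2-SVP in the gas phase.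

The standard state of a free energy for dissolved molecules is the fixed reference concentration at which each species is counted, taken in place of a fixed gas pressure. On that reference the harmonic treatment gives a 30.1 kcal/mol barrier above the separated molecules, in free energy (harmonic, 1 M) at ωB97M-V/def2-TZVP//B3LYP-D3(BJ)/def2-SVP in the gas phase. The low-mode treatment gives a 30.6 kcal/mol barrier above the separated molecules, in free energy (low modes after Grimme, 1 M) at ωB97M-V/def2-TZVP//B3LYP-D3(BJ)/def2-SVP in the gas phase.

Now the level of theory. Level after level on the same structures (the saddle point and the minima on both sides, from B3LYP-D3(BJ)/def2-SVP), the barrier in electronic energy above the separated molecules in the gas phase reads 12.0 kcal/mol at B3LYP-D3(BJ)/def2-SVP, 16.5 kcal/mol at B3LYP-D3(BJ)/def2-TZVP, 12.5 kcal/mol at M06-2X/6-31G(d), 12.4 kcal/mol at PBE0-D3(BJ)/def2-TZVP and 15.9 kcal/mol at ωB97M-V/def2-TZVP. One at a time, set against B3LYP-D3(BJ)/def2-SVP, B3LYP-D3(BJ)/def2-TZVP//B3LYP-D3(BJ)/def2-SVP raises the barrier, counted from the separated molecules, by 4.5 kcal/mol; both barriers are in electronic energy in the gas phase. Next, set against B3LYP-D3(BJ)/def2-SVP, M06-2X/6-31G(d)//B3LYP-D3(BJ)/def2-SVP moves the barrier, counted from the separated molecules, by 0.5 kcal/mol: the two values count as about the same; both barriers are in electronic energy in the gas phase. Then, set against B3LYP-D3(BJ)/def2-SVP, PBE0-D3(BJ)/def2-TZVP//B3LYP-D3(BJ)/def2-SVP moves the barrier, counted from the separated molecules, by 0.4 kcal/mol: the two values count as about the same; both barriers are in electronic energy in the gas phase.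

Solvent comes at the end, toluene first. Going from the gas phase to a conductor-like polarizable continuum model of toluene at B3LYP-D3(BJ)/def2-SVP, in electronic energy, moves the barrier, counted from the separated molecules, by 0.8 kcal/mol: the two values count as about the same. Going from the gas phase to the SMD (solvation model based on density) continuum model of toluene at B3LYP-D3(BJ)/def2-SVP, in electronic energy, raises the barrier, counted from the separated molecules, by 1.5 kcal/mol. Then acetonitrile. Going from the gas phase to a conductor-like polarizable continuum model of acetonitrile at B3LYP-D3(BJ)/def2-SVP, in electronic energy, raises the barrier, counted from the separated molecules, by 1.4 kcal/mol. Going from the gas phase to the SMD (solvation model based on density) continuum model of acetonitrile at B3LYP-D3(BJ)/def2-SVP, in electronic energy, raises the barrier, counted from the separated molecules, by 1.8 kcal/mol.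

Where does the step lead? The path closes with a -9.0 kcal/mol reaction energy between the minima at the two ends of the path, in electronic energy at ωB97M-V/def2-TZVP//B3LYP-D3(BJ)/def2-SVP in the gas phase. The geometry's own level gives a -4.9 kcal/mol reaction energy between the minima at the two ends of the path, in electronic energy at B3LYP-D3(BJ)/def2-SVP in the gas phase. The two sides show a -15.0 kcal/mol reaction energy between the separate, relaxed molecules of the two sides, in electronic energy at ωB97M-V/def2-TZVP//B3LYP-D3(BJ)/def2-SVP in the gas phase. The blind forecast of -13.0 kcal/mol for the reaction energy in electronic energy between the separate, relaxed molecules of the two sides at ωB97M-V/def2-TZVP//B3LYP-D3(BJ)/def2-SVP in the gas phase came out 2.0 kcal/mol too high, which counts as a hit.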